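A forecaster working from the structures alone could see which atoms are joined, which bonds had to change and what was being asked, and could see no number of the calculation. The reaction as drawn is `COc1ccc([C:8]#[N+:5][CH2-:1])cc1.FC(F)C[C:4]#[CH:3]>>COc1ccc([C:8]2=[N:5][CH2:1][C:4](CC(F)F)=[CH:3]2)cc1`. The step drawn here, read from left to right, is a 1,3-dipolar cycloaddition of a nitrile ylide to an alkyne. Partner A is `[CH2-:1][N+:5]#[C:8]c1ccc(OC)cc1`, which bears C1, N5 and C8, and partner B is `[CH:3]#[C:4]CC(F)F`, which bears C3 and C4. C1 is the methylene end of the dipole, and C8 bears the methoxy-substituted aryl ring. C3 is the terminal alkyne carbon, and C4 bears the difluoroethyl chain. Two bonds form, C8-C3 and C1-C4. The product holds a five-membered ring.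

The forecaster reasoned that partner A was a strongly nucleophilic dipole. It thought the methoxy group would add to the electron density of that dipole. The forecaster reasoned that the fluorines would act on the triple bond by induction alone, and it judged the alkyne essentially unactivated. Electrons should then pass from the dipole into the alkyne, with C1 as the attacking end. C1-C4 should therefore be the shorter of the two forming bonds at the transition state. The forecaster thought that the substituted carbon C4 would be the less favourable site for that attack, and it expected this to temper the difference between the two bonds. The forecaster judged the dipole reactive, and it expected the free energy counted from the complex to pay for tying two partners into one ordered arrangement. Both forming bonds should still be long at the saddle point, and the forecaster concluded that the transition state would be early.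

Two matters come up for examination: the height of the climb and the shape of the saddle point. What follows is free energy (harmonic, 1 atm) at ωB97M-V/def2-TZVP on geometries from B3LYP-D3(BJ)/def2-SVP in the gas phase wherever nothing else is named, with each barrier counted from the complex of the two partners. The free-energy climb from the complex can be followed across several functionals. On the geometries optimised at B3LYP-D3(BJ)/def2-SVP, the saddle point's and those of the minima on both sides, the barrier in free energy (harmonic, 1 atm) above the complex of the two partners in the gas phase comes to 13.6 kcal/mol at B3LYP-D3(BJ)/def2-SVP, 14.2 kcal/mol at M06-2X/6-31G(d), 15.2 kcal/mol at M06-2X/def2-TZVP, 15.8 kcal/mol at ωB97X-D/6-311+G(d,p) and 15.3 kcal/mol at ωB97M-V/def2-TZVP. The blind forecast of 18.0 kcal/mol for the barrier in free energy (harmonic, 1 atm) above the complex of the two partners at ωB97M-V/def2-TZVP//B3LYP-D3(BJ)/def2-SVP in the gas phase lies 2.7 kcal/mol over the calculated value. For the step as a whole, the calculation has a -81.7 kcal/mol reaction energy in free energy (harmonic, 1 atm) between the minima at the two ends of the path at ωB97M-V/def2-TZVP//B3LYP-D3(BJ)/def2-SVP in the gas phase. The path has a single stage.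

The geometry can now be taken up, beginning with the finished ring, which has C8-C3 at 1.48 Å at the product end of the path and C1-C4 at 1.51 Å. The optimised structure has C8-C3 at 2.45 Å at the transition state, and the forecast of 2.40 Å for C8-C3 is 0.05 Å shorter than the calculated value and counts as a hit. The other new bond appears as C1-C4 at 2.52 Å, and the forecast of 2.22 Å for C1-C4 is 0.30 Å shorter than the calculated value. C8-C3 at the transition state, 2.45 Å, is shorter than C1-C4, 2.52 Å. The blind forecast that C1-C4 would be the shorter of the two does not hold.

For the electronic side of the same structure, the charges are IAO charges and the bond orders are of Wiberg's kind, in the IAO basis, at B3LYP-D3(BJ)/def2-SVP. Regarding the frontier orbitals of the two partners, the gap from the HOMO of partner B to the LUMO of partner A at B3LYP-D3(BJ)/def2-SVP, 6.6 eV, is larger than the gap from the HOMO of partner A to the LUMO of partner B at B3LYP-D3(BJ)/def2-SVP, 5.9 eV. On the transfer of charge, partner A has given up 0.12 e of charge at the transition state, and partner B has taken up 0.12 e of charge at the transition state. At the aryl-bearing carbon the calculation pairs -0.09 e on C8 at the reactant end of the path with 0.03 e on C8 at the transition state. The methylene end has -0.28 e on C1 at the reactant end of the path and -0.25 e on C1 at the transition state. Within the bonds of the dipole and the alkyne, the saddle point has a C3-C4 bond order of 2.65 and a C1-N5 bond order of 1.48. The new bonds stand at a C8-C3 bond order of 0.21 and a C1-C4 bond order of 0.19. C8-C3 has covered 18% of the way to its product bond order, and C1-C4 has covered 19% of the way to its product bond order. At the transition state, C1-C4 and C8-C3 are about equally far along, with a synchronicity of 0.98 at the transition state. On average the two forming bonds stand at 19% of their change in bond order at the transition state. The blind forecast that the transition state would be early holds: the saddle point is early.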